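The reaction as drawn is `C[N+:8](=[CH2:6])[N-:7]C(=O)C(F)(F)F.c1cc([C:5]#[CH:1])ccn1>>C[N:8]1[CH2:6][CH:1]=[C:5](c2ccncc2)[N:7]1C(=O)C(F)(F)F`. In the left partner, N8 carries a methyl group and a formal positive charge, and it is double-bonded to C6, a methylene end with two hydrogens. Next to N8 stands N7, with a formal negative charge and a trifluoroacetyl group: the carbonyl carbon is bonded directly to N7, and the three fluorines sit on the carbon beyond it. The right partner has no formal charges. In its triple bond, C1 carries one hydrogen and C5 carries the pyridine ring.

As drawn, from left to right, this step is a 1,3-dipolar cycloaddition of an azomethine imine to an alkyne.

Both C6 and N7 sit on N8, so the new ring closes across that nitrogen. As drawn, two bonds form, C6-C1 and N7-C5. C6-N8 drops to a single bond, and C1-C5 is drawn as a double bond in the product. The product holds a five-membered ring and shows no formal charges. N8 keeps its methyl group, N7 keeps its trifluoroacetyl group, and the pyridine ring stays on C5.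

Now to the path, from the reactant end. What follows is electronic energy at B3LYP-D3(BJ)/def2-SVP in the gas phase wherever nothing else is named, with each barrier counted from the complex of the two partners. Bond orders are Wiberg bond orders in the IAO basis. The pairs of atoms to watch are C6 with C1 and N7 with C5: at 2% of the stretch of the path in which the bonds change the electronic energy at B3LYP-D3(BJ)/def2-SVP in the gas phase is 6.5 kcal/mol above the complex of the two partners, with C6-C1 at 2.47 Å (bond order 0.10), N7-C5 at 2.92 Å (0.03).

Where on this stretch does the transition state lie? The transition state comes at 22% of the stretch of the path in which the bonds change.

How high does the transition state stand? The calculation finds an 11.7 kcal/mol barrier in electronic energy above the complex of the two partners at B3LYP-D3(BJ)/def2-SVP in the gas phase. Beside it stands a 17.0 kcal/mol barrier in electronic energy above the complex of the two partners at ωB97M-V/def2-TZVP//B3LYP-D3(BJ)/def2-SVP in the gas phase.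

How far have the two new bonds come at that point, taken as a pair? The two forming bonds have made 26% of their change in bond order at the transition state, on average: by that measure (under 40% early, over 60% late) it is early; where it lies on the way, in per cent of the stretch, is another measure.

And which of the two has come further there? At the transition state, C6-C1 is further along than N7-C5.

Do the two bonds change together along the path, or one after the other? Along the path C6-C1 changes before N7-C5. C6-C1 is half changed at 25% of the stretch of the path in which the bonds change, and N7-C5 is half changed at 67% of that stretch.

The two bonds to read again are C6-C1 and N7-C5: at 97% of the stretch of the path in which the bonds change the electronic energy at B3LYP-D3(BJ)/def2-SVP in the gas phase is 29.6 kcal/mol below the complex of the two partners, with C6-C1 at 1.52 Å (bond order 1.01), N7-C5 at 1.49 Å (0.93).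

The point at 97% of that stretch is not the path's end: its energy stands 16.6 kcal/mol above the minimum at the product end of the path. The calculation gives a -46.2 kcal/mol reaction energy in electronic energy between the minima at the two ends of the path at B3LYP-D3(BJ)/def2-SVP in the gas phase.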